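Here is the drawing the forecaster started from: `Br[C:2]([CH:9]=[CH2:7])=[CH2:1].Clc1ccc(C[CH:8]=[O:5])cc1>>Clc1ccc(C[C@@H:8]2[CH2:1][C:2](Br)=[CH:9][CH2:7][O:5]2)cc1`. The forecaster thought at once of the bromine on C2. It reasoned that this bromine should withdraw electron density through the sigma framework and donate only weakly through its lone pairs. It reasoned that the diene should therefore be only a modest nucleophile. It expected the aldehyde to be an unactivated electrophile with its saturated benzylic substituent.

Now read the drawing for yourself, as anyone can. C1 and C7 stand at the two ends of the diene chain, with the bromine on C2 and a hydrogen on C9. In the aldehyde, C8 is double-bonded to O5, and C8 carries a methylene that leads to the chlorinated ring. In the product, C1-C8 and C7-O5 are new bonds, and they close a six-membered ring of C8, C1, C2, C9, C7 and O5. C2-C9 rises to a double bond, while C1-C2, C9-C7 and C8-O5 each drop to a single bond.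

As drawn, from left to right, this step is a hetero-Diels-Alder reaction of a diene with a heterodienophile.

Partner A is `[CH2:7]=[CH:9][C:2](=[CH2:1])Br`, which bears C1, C2, C7 and C9, and partner B is `[O:5]=[CH:8]Cc1ccc(Cl)cc1`, which bears O5 and C8.

How high should the barrier be? The forecaster argued that neither molecule should be strongly polarized. It reasoned that nothing should lower the barrier with no catalyst and no charged group present.

And what should the two new bonds look like at the transition state? The forecaster reasoned that C8 should be the electrophilic site and that C1 should be the more nucleophilic end of the diene. It expected C1-C8 to be clearly shorter than C7-O5. It reasoned that the oxygen should begin bonding only once the carbonyl had pyramidalized. It judged that the geometry should stand roughly midway between reactants and product.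

So what does the calculation say? It locates a saddle point on the endo path where the reacting atoms form a ring of six atoms, with a single imaginary frequency of 546i cm-1. The path has a single stage. Look next at the frontier orbitals of the separate partners: the gap from the HOMO of partner A to the LUMO of partner B at B3LYP-D3(BJ)/def2-SVP, 5.5 eV, and the gap from the HOMO of partner B to the LUMO of partner A at B3LYP-D3(BJ)/def2-SVP, 5.5 eV, are about the same.

How high is the climb? Here the level is ωB97M-V/def2-TZVP//B3LYP-D3(BJ)/def2-SVP in the gas phase, energies are told in electronic energy with zero-point energy and a barrier is measured from the separated molecules, save where something else is named. And how is that climb paid for? The 25.8 kcal/mol of electronic energy to distort partner A, the 14.1 kcal/mol of electronic energy to distort partner B and the electronic interaction energy of -22.7 kcal/mol between them add up to the barrier of 17.2 kcal/mol in electronic energy above the separated molecules at B3LYP-D3(BJ)/def2-SVP in the gas phase. The figure to keep is a barrier that comes to 25.4 kcal/mol in electronic energy with zero-point energy above the separated molecules at ωB97M-V/def2-TZVP//B3LYP-D3(BJ)/def2-SVP in the gas phase. The blind forecast of 27.0 kcal/mol for the barrier in electronic energy with zero-point energy above the separated molecules at ωB97M-V/def2-TZVP//B3LYP-D3(BJ)/def2-SVP in the gas phase turned out 1.6 kcal/mol too high, which counts as a hit. Past the saddle point, the step closes with a reaction energy of -24.7 kcal/mol in electronic energy with zero-point energy between the separate, relaxed molecules of the two sides at ωB97M-V/def2-TZVP//B3LYP-D3(BJ)/def2-SVP in the gas phase.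

Now you can go back to the saddle point and take a ruler to it. Start at the carbon end of the new ring, where the optimised structure has a C1-C8 distance of 2.08 Å at the transition state. The forecast of 2.05 Å for C1-C8 turned out 0.03 Å too short, which counts as a hit. For comparison, the closed ring has a C1-C8 distance of 1.54 Å at the product end of the path.

What about the oxygen end? There the optimised structure has a C7-O5 distance of 2.01 Å at the transition state. The forecast of 2.35 Å for C7-O5 turned out 0.34 Å too long. The guess that C1-C8 would be clearly shorter than C7-O5 did not hold: C7-O5 is the shorter of the two at the transition state. For comparison, the closed ring has a C7-O5 distance of 1.41 Å at the product end of the path.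

How far has the whole reorganisation come at the saddle point? You need bond orders for that question, and the charges are IAO charges and the bond orders are of Wiberg's kind, in the IAO basis, at B3LYP-D3(BJ)/def2-SVP. The two new bonds show C1-C8 with a bond order of 0.45 at the transition state and C7-O5 with a bond order of 0.36. The chain of the old diene carries C2-C9 with a bond order of 1.39, C1-C2 with a bond order of 1.42 and C9-C7 with a bond order of 1.47. The old carbonyl has C8-O5 with a bond order of 1.45. Expressed as progress, C1-C8 has made 46% of its change in bond order, and C7-O5 has made 36% of its change in bond order. On average the two forming bonds stand at 41% of their change in bond order. In the motion over the saddle point, C1-C8 makes up 59% of the stretching of the two forming bonds in the imaginary mode, and C7-O5 makes up 41% of the stretching of the two forming bonds in the imaginary mode. The blind forecast that the transition state would be central holds: this is a central transition state.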